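Three bonds are at stake in `O=[N+]([O-])c1ccc([C:8]2([C:6](=[O:1])[N-:5][Cl:2])CCC2)cc1>>O=[N+]([O-])c1ccc([C:8]2([N:5]=[C:6]=[O:1])CCC2)cc1.[Cl-:2]`: C8-N5 forms, C8-C6 breaks and N5-Cl2 breaks. The step drawn here, read from left to right, is a Hofmann rearrangement of an N-haloamide anion to an isocyanate and a halide ion. The anion as drawn carries its formal negative charge on N5, which is bonded to C6 and to Cl2, and C6 holds O1 as a carbonyl oxygen. The drawn anion also contains a four-membered carbocycle, and one ring carbon bears both a para-nitrophenyl group and the carbonyl carbon. That ring carbon is C8. In the drawn product C8 is bonded to N5, C6-N5 rises to a double bond, and Cl2 stands apart as a halide ion.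

What, then, is the barrier of this step? The phrase hides several choices. From which point on the path is the height counted? How far does the number move when the same geometries are taken to other levels of theory? What does the surrounding medium contribute?

A number needs a convention: energies are given in electronic energy at ωB97M-V/def2-TZVP//B3LYP-D3(BJ)/ma-def2-SVP (with p functions on hydrogen) in a conductor-like polarizable continuum model of water and a barrier is counted from the reactant at its lowest located minimum, unless something else is named; the geometries were optimised in that medium too. On that convention the calculation finds a 22.3 kcal/mol barrier in electronic energy above the reactant at its lowest located minimum at ωB97M-V/def2-TZVP//B3LYP-D3(BJ)/ma-def2-SVP (with p functions on hydrogen) in a conductor-like polarizable continuum model of water.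

The starting point comes next. The reactant end of the path has a minimum of its own, and a count from there gives a 22.3 kcal/mol barrier in electronic energy above the minimum at the reactant end of the path at ωB97M-V/def2-TZVP//B3LYP-D3(BJ)/ma-def2-SVP (with p functions on hydrogen) in a conductor-like polarizable continuum model of water.

Now the level of theory. With the saddle point and the minima on both sides kept as optimised at B3LYP-D3(BJ)/ma-def2-SVP (with p functions on hydrogen), the barrier in electronic energy above the reactant at its lowest located minimum in a conductor-like polarizable continuum model of water comes to 14.1 kcal/mol at B3LYP-D3(BJ)/ma-def2-SVP (with p functions on hydrogen), 15.3 kcal/mol at B3LYP-D3(BJ)/def2-TZVP, 22.2 kcal/mol at M06-2X/def2-TZVP, 19.7 kcal/mol at PBE0-D3(BJ)/def2-TZVP and 22.3 kcal/mol at ωB97M-V/def2-TZVP.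

The medium comes last. Three continuum media can be set against the gas phase for this saddle point. For the first of them, the barrier, counted from the reactant at its lowest located minimum, falls by 4.1 kcal/mol on the way from the gas phase into a conductor-like polarizable continuum model of dichloromethane, at B3LYP-D3(BJ)/ma-def2-SVP (with p functions on hydrogen), both on the geometries optimised in a conductor-like polarizable continuum model of water, in electronic energy. For the second, the barrier, counted from the reactant at its lowest located minimum, falls by 4.9 kcal/mol on the way from the gas phase into a conductor-like polarizable continuum model of acetonitrile, at B3LYP-D3(BJ)/ma-def2-SVP (with p functions on hydrogen), both on the geometries optimised in a conductor-like polarizable continuum model of water, in electronic energy. For the third, the barrier, counted from the reactant at its lowest located minimum, falls by 5.1 kcal/mol on the way from the gas phase into a conductor-like polarizable continuum model of water, at B3LYP-D3(BJ)/ma-def2-SVP (with p functions on hydrogen), both on the geometries optimised in a conductor-like polarizable continuum model of water, in electronic energy.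

Where does the step lead? The step ends with a reaction energy of -37.8 kcal/mol in electronic energy between the minima at the two ends of the path at ωB97M-V/def2-TZVP//B3LYP-D3(BJ)/ma-def2-SVP (with p functions on hydrogen) in a conductor-like polarizable continuum model of water. The path shows a reaction energy of -44.7 kcal/mol in electronic energy between the minima at the two ends of the path at B3LYP-D3(BJ)/ma-def2-SVP (with p functions on hydrogen) in a conductor-like polarizable continuum model of water.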